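On the left of `COC(=O)C[C:2]1=[CH:6][C@@H:7]2O[C@H:8]1[CH:9]=[CH:5]2>>COC(=O)C[c:2]1[cH:6][cH:7]o[cH:8]1.[CH:5]#[CH:9]`, ring atom C2 carries a methylene group that links it to a methyl ester group, while C6, C7, C8, C5 and C9 each carry one hydrogen atom. As drawn, from left to right, this step is a retro-Diels-Alder loss of an alkyne from a 7-oxanorbornadiene to a furan. The reactant is a bicycle of six ring carbons and one bridging oxygen atom. C7 and C8 are the two bridgeheads, each bonded to that oxygen atom. C2 and C6 are joined by a double bond, as are C9 and C5. The C7-C5 bond and the C8-C9 bond break, and no bond arises between atoms that were unbonded in the reactant. Two molecules stand on the product side. One is a furan, a five-membered ring with one oxygen atom. Its side chain stands on C2, a ring carbon with no bond to the oxygen atom. The other is ethyne, made of C5 and C9 with one hydrogen atom on each. In the furan, drawn with alternating bonds, C7-C6 rises to a double bond, C2-C8 rises to a double bond, and C6-C2 drops to a single bond. In ethyne, C9-C5 rises to a triple bond. One set of geometries, optimised at B3LYP-D3(BJ)/def2-SVP, serves both levels; a reaction energy is the difference between the separate, relaxed molecules of the two sides; the comparison is of electronic energies in the gas phase. The reaction energy of this step is 13.4 kcal/mol at M06-2X/def2-TZVP, 17.2 kcal/mol at ωB97M-V/def2-TZVP; that is a shift of +3.8 kcal/mol. For this class (242 counted steps), shifts run from +3.7 kcal/mol to +5.5 kcal/mol in eight cases of ten, with a median of +4.5 kcal/mol; this step is among those counted and lies inside that span. For a further step in this class, its reaction energy at M06-2X/def2-TZVP plus 4.5 kcal/mol stands for the one at ωB97M-V/def2-TZVP, allowing 1.0 kcal/mol, as far as that span reaches from the median; that margin is on the change of level alone. This step by the rule: 13.4 kcal/mol plus 4.5 kcal/mol comes to 17.9 kcal/mol; at ωB97M-V/def2-TZVP the calculation gives 17.2 kcal/mol; 0.7 kcal/mol apart, inside the margin.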